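`N#CC[C:8]1=[CH:7][C@H:9](c2ccccc2)[S:2](=O)(=O)[CH2:3]1>>N#CC[C:8](/[CH:7]=[CH:9]/c1ccccc1)=[CH2:3].O=[S:2]=O`

`COC[C:8]1=[CH:7][C@H:9](c2ccccc2)[S:2](=O)(=O)[CH2:3]1>>COC[C:8](/[CH:7]=[CH:9]/c1ccccc1)=[CH2:3].O=[S:2]=O`

Taken from left to right as drawn, each of the two reactions is a cheletropic loss of sulfur dioxide from a 3-sulfolene to a diene.

Same in both: the left-hand side is one molecule, and the right-hand side is two, an open-chain diene and sulfur dioxide. Each left-hand molecule has a five-membered ring of four carbons and one sulfur, with two oxygens on the sulfur. Reading round the ring: S2, C3, C8, C7, C9, back to S2. Phenyl is on C9, and C3 is a ring methylene. Two bonds break: C9-S2 and C3-S2. That separates S2 and its two oxygens from the carbon skeleton, and the carbons C3, C8, C7 and C9 form an open chain. Within that chain, C7-C8, the ring double bond, drops to a single bond. C9-C7 and C8-C3 each rise to a double bond.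

The one thing that differs between the two reactions is the group on C8: cyanomethyl in the cyanomethyl member, methoxymethyl in the methoxymethyl member. On the left-hand side it stands directly on an atom whose bonds change: C8, the ring carbon between C3 and C7, with C3 as its link to S2. On the right-hand side it stands on that same atom, now an inner carbon of the diene, joined to C7 and to the methylene end C3. In each group a methylene carbon stands between C8 and the cyano group or the methoxy oxygen.

Only the level changes; the reaction energies stay electronic and in the gas phase; right-hand side less left-hand side, taken between the separate, relaxed molecules of the two sides: that is either member's reaction energy; reactants and products keep the structures optimised at B3LYP-D3(BJ)/def2-SVP, at whichever level their energy is computed; lower means further towards the negative; at 1.0 kcal/mol or less apart, two reaction energies are too close to call.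

The cyanomethyl member has a reaction energy of -5.2 kcal/mol at B3LYP/def2-SVP, the methoxymethyl member one of -2.6 kcal/mol: a difference of 2.6 kcal/mol, and the cyanomethyl member lies lower.

For the reaction energy at B3LYP-D3(BJ)/def2-SVP the calculation returns 3.8 kcal/mol for the cyanomethyl member and 7.2 kcal/mol for the methoxymethyl member, so that the cyanomethyl member lies 3.4 kcal/mol lower.

The difference, the methoxymethyl member's reaction energy less the cyanomethyl member's, is what a formal exchange would cost or give: the methoxymethyl member's reaction forwards together with the cyanomethyl member's backwards.

Between B3LYP/def2-SVP and B3LYP-D3(BJ)/def2-SVP the shifts in reaction energy are +9.0 kcal/mol for the cyanomethyl member, +9.8 kcal/mol for the methoxymethyl member: the difference goes from +2.6 kcal/mol to +3.4 kcal/mol, a change of 0.8 kcal/mol.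

The count for this class covers 438 pairs built from 294 reactions: a pair's difference changes by a median of 0.4 kcal/mol, against 7.8 kcal/mol for a reaction energy alone, both as sizes; in eight pairs out of ten the change is 1.1 kcal/mol or less; a lower member is named at B3LYP/def2-SVP in 334 pairs; at B3LYP-D3(BJ)/def2-SVP that member stays lower in 312, gives way in none, and the call is too close in 22; this pair is one of the pairs counted for the class.

Looking ahead to the next pair of this class, carry the difference at B3LYP/def2-SVP over unchanged; eight times out of ten the difference at B3LYP-D3(BJ)/def2-SVP lies within 1.1 kcal/mol of that; in 312 of the 334 ranked pairs the lower member stays the same; for a single reaction energy the median shift is 7.8 kcal/mol: at least twice a difference's 0.4 kcal/mol; the 1.1 kcal/mol reflects how the differences scatter, not how accurate either level is.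

This pair's own difference changes by 0.8 kcal/mol between the two settings, within the rule's 1.1 kcal/mol; the cyanomethyl member stays the lower member, at B3LYP/def2-SVP and at B3LYP-D3(BJ)/def2-SVP.

How often such an estimate holds was counted on some computed cases of the class; for further cases it may hold less often.

With the geometries unchanged, a better level, ωB97M-V/def2-TZVP, gives reaction energies of +13.3 kcal/mol for the cyanomethyl member and +16.2 kcal/mol for the methoxymethyl member.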